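What sits on the reacting atoms in `CC[C:4](C)=[C:6]=O.C1C[CH:8]=[CH:9]1>>CC[C@:4]1(C)[C:6](=O)[C@@H:9]2CC[C@H:8]12`? The step drawn here, read from left to right, is a [2+2] cycloaddition of a ketene with an alkene to a cyclobutanone. In the ketene `CC[C:4](C)=[C:6]=O`, C4 carries a methyl group and an ethyl group and is double-bonded to C6, and C6 carries the oxygen. In the alkene `C1C[CH:8]=[CH:9]1`, C8 and C9 each carry one hydrogen and one methylene group of the ring, and the two methylene groups are bonded to each other.

Which bonds change between these atoms? Two bonds form: C4-C8 joins the substituted end of the ketene to one alkene carbon, and C6-C9 joins the carbon that carries the oxygen to the other. C4-C6 drops to a single bond. C9-C8 drops to a single bond.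

What does the drawn product contain? The product `CC[C@:4]1(C)[C:6](=O)[C@@H:9]2CC[C@H:8]12` consists of two four-membered rings that share the C9-C8 bond. C6 is the carbonyl carbon of the new ring and stands between C4 and C9. C4, C8 and C9 are each drawn as stereocentres.

The level is B3LYP-D3(BJ)/def2-SVP throughout, and the kind of energy is electronic; each barrier stands above the separated molecules; a solvent model enters by single points alone, on the geometries optimised in the gas phase. This step's barrier stands at 14.9 kcal/mol in the gas phase and at 11.7 kcal/mol in a conductor-like polarizable continuum model of acetonitrile, and the shift is -3.2 kcal/mol. Across the 72 steps counted in this class, the same change of medium shifts the barrier by -3.5 kcal/mol in the median, and by -5.8 kcal/mol to -1.8 kcal/mol in eight of ten; this step is one of the counted; it lies within that span. If a further step of this class is in question, take 3.5 kcal/mol off the value in the gas phase, and the result estimates that step's barrier in the conductor-like model of acetonitrile; the margin that goes with the estimate is 2.3 kcal/mol, the farthest that the span runs from its median; what the margin covers is the shift's spread among the counted steps, not a model's error; with 2.3 kcal/mol of margin on 3.5 kcal/mol, eight cases of ten share the sign of the shift, while its size runs from -5.8 kcal/mol to -1.8 kcal/mol. This step's barrier by the rule is 14.9 kcal/mol less 3.5 kcal/mol, which is 11.4 kcal/mol; in the conductor-like model of acetonitrile the calculation finds 11.7 kcal/mol, so that 0.3 kcal/mol lies between the two, inside the margin; had nothing been taken off, 3.2 kcal/mol would lie between the two.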